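Question: which bonds change in the step `C1COC(/[C:5](=[CH:8]/[CH:4]=[CH2:1])[CH:3]=[CH2:6])O1>>C1COC([C:5]2=[CH:3][CH2:6][CH2:1][CH:4]=[CH:8]2)O1`, and how high is its barrier?

C5 carries the one substituent on the carbon chain, the acetal carbon of a dioxolane ring. That ring is five-membered, with two oxygen atoms and two methylene groups, and it is attached through the carbon between the two oxygens. The neighbours of C5 each bear one hydrogen. C3 is the inner carbon of a vinyl group whose methylene end is C6. C8 is bonded to C4, the inner carbon of a second vinyl group, whose methylene end is C1. As drawn, C3 and C4 stand cis across the C5-C8 double bond. Read along the chain, the six carbons run C1, C4, C8, C5, C3, C6, with double and single bonds alternating, so the reactant is a substituted hexatriene.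

The one new bond in the drawn product joins the two methylene ends of that chain, so a ring closes: C1-C6 forms. The double bonds of the chain shift by one position. C1-C4, C8-C5 and C3-C6 each drop to a single bond, while C4-C8 and C5-C3 each rise to a double bond. No bond breaks outright, and three double bonds in the chain become two in the ring. This is the electrocyclic closure of a hexatriene. The product is a cyclohexadiene, a six-membered carbocycle with the dioxolane ring on one of its alkene carbons, and the dioxolane ring keeps all its bonds.

Energies are electronic, at B3LYP-D3(BJ)/def2-SVP; the barrier is counted from the minimum at the reactant end of the path; each number in a solvent rests on single points at the gas-phase geometries and is set against the gas phase; 0.5 kcal/mol or less counts as about the same. The calculation gives the closure of C1 onto C6 a barrier of 19.5 kcal/mol in the gas phase. C5 carries the acetal carbon on both sides of the arrow. For acetonitrile, the conductor-like model raises the barrier by 0.2 kcal/mol; SMD lowers it by 0.4 kcal/mol: both count as about the same as in the gas phase. C1 and C6 carry two hydrogens each on both sides of the arrow. For toluene, the conductor-like model raises the barrier by 0.1 kcal/mol; SMD lowers it by 0.4 kcal/mol: both count as about the same as in the gas phase. C3, C4 and C8 carry one hydrogen each on both sides of the arrow. Between the two solvents in the conductor-like model the barrier differs by 0.1 kcal/mol, which counts as about the same. Charges are IAO charges. The labelled atoms are the six chain carbons C1, C4, C8, C5, C3 and C6: at them C1-C6 forms, C4-C8 and C5-C3 rise to double bonds, and C1-C4, C8-C5 and C3-C6 drop to single bonds. Signs aside, the labelled atoms bear about as much charge at the transition state as at the reactant end of the path. Take 100 steps computed alike whose labelled atoms bear about as much charge, signs aside, at the transition state: acetonitrile in the conductor-like model lowers the barrier in 48 of them, leaves it about the same in 35 and raises it in 17; this step is among the 35 with about the same barrier; in SMD acetonitrile leaves this step's barrier about the same.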